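How high is the barrier of this step, and how far does the number differ from level to level?

Good question, and the answer starts with the bonds. Here is the reaction as drawn: `C[C:2](=[CH2:9])[C:4](Cl)=[CH2:8].FC(F)[CH:7]=[O:6]>>C[C:2]1=[C:4](Cl)[CH2:8][O:6][C@@H:7](C(F)F)[CH2:9]1`. Two new bonds are needed: C9-C7 forms, and C8-O6 forms. C7-O6 drops to a single bond, C9-C2 drops to a single bond, C4-C8 drops to a single bond, and C2-C4 rises to a double bond. Look at where the atoms sit. C8 and C9 are the methylene ends of the diene, C2 carries the methyl group and C4 carries the chlorine. C7 and O6 are the carbon and oxygen of the aldehyde group, with the difluoromethyl group on C7. In the product, C2, C4, C8, O6, C7 and C9 make up a ring of six atoms.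

As drawn, from left to right, this step is a hetero-Diels-Alder reaction of a diene with a heterodienophile.

The geometries come from one level: the saddle point and the minima on both sides were optimised at B3LYP-D3(BJ)/def2-SVP in gas phase. At the saddle point the reacting atoms form a ring of six atoms, in the endo shape, with the difluoromethyl group as the reference group. Every other level in this answer is a single point on those structures.

How high does the saddle point stand above the separated molecules? What reaction energy goes with it? How far do both numbers differ at the other levels?

Energies are given in electronic energy at B3LYP-D3(BJ)/def2-SVP in the gas phase and a barrier is counted from the separated molecules, unless something else is named. On that convention the calculation finds a 12.0 kcal/mol barrier in electronic energy above the separated molecules at B3LYP-D3(BJ)/def2-SVP in the gas phase. For the whole step there is a -37.1 kcal/mol reaction energy in electronic energy between the separate, relaxed molecules of the two sides at B3LYP-D3(BJ)/def2-SVP in the gas phase.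

Two of the remaining levels share a functional and differ in basis set, and they come next. The first of these yields a 14.4 kcal/mol barrier in electronic energy above the separated molecules at M06-2X/6-31G(d)//B3LYP-D3(BJ)/def2-SVP in the gas phase. With it comes a -43.2 kcal/mol reaction energy in electronic energy between the separate, relaxed molecules of the two sides at M06-2X/6-31G(d)//B3LYP-D3(BJ)/def2-SVP in the gas phase. From B3LYP-D3(BJ)/def2-SVP to M06-2X/6-31G(d)//B3LYP-D3(BJ)/def2-SVP the barrier, counted from the separated molecules, rises by 2.4 kcal/mol; both barriers are in electronic energy in the gas phase.

The second yields a 16.7 kcal/mol barrier in electronic energy above the separated molecules at M06-2X/6-311+G(d,p)//B3LYP-D3(BJ)/def2-SVP in the gas phase. Alongside it stands a -37.9 kcal/mol reaction energy in electronic energy between the separate, relaxed molecules of the two sides at M06-2X/6-311+G(d,p)//B3LYP-D3(BJ)/def2-SVP in the gas phase. From B3LYP-D3(BJ)/def2-SVP to M06-2X/6-311+G(d,p)//B3LYP-D3(BJ)/def2-SVP the barrier, counted from the separated molecules, rises by 4.7 kcal/mol; both barriers are in electronic energy in the gas phase.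

The last level brings another functional. Its single points come to a 17.8 kcal/mol barrier in electronic energy above the separated molecules at ωB97X-D/6-311+G(d,p)//B3LYP-D3(BJ)/def2-SVP in the gas phase. For the whole step they show a -35.9 kcal/mol reaction energy in electronic energy between the separate, relaxed molecules of the two sides at ωB97X-D/6-311+G(d,p)//B3LYP-D3(BJ)/def2-SVP in the gas phase. From B3LYP-D3(BJ)/def2-SVP to ωB97X-D/6-311+G(d,p)//B3LYP-D3(BJ)/def2-SVP the barrier, counted from the separated molecules, rises by 5.8 kcal/mol; both barriers are in electronic energy in the gas phase.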